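A: In `C[Si](C)(C)C/[CH:4]=[CH:3]/[CH2:6][N:7]=[N+:5]=[N-:1]>>C[Si](C)(C)C[C@@H:4]([CH:3]=[CH2:6])[N:1]=[N+:5]=[N-:7]`, which bonds have to be made and broken, and what barrier does this step have?

B: The bond to make is N1-C4, and the bond to break is N7-C6. As drawn, from left to right, this step is a [3,3]-sigmatropic shift of an allylic azide (Winstein rearrangement).

Start with the reactant. It is an open chain with a trimethylsilyl group at one end and an azide group at the other. The silicon atom carries three methyl groups and a methylene carbon, and that methylene carbon is bonded to C4. C4 and C3 are the two carbons of the double bond, which is drawn trans, and each of them bears one hydrogen. C3 is bonded to C6, a methylene carbon, and C6 holds the azide group through N7. The azide group is a chain of three nitrogens: N7, then the central N5, then the terminal N1. N5 carries the formal positive charge and N1 the formal negative charge.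

Now read along the six atoms that take part: N1, N5, N7, C6, C3, C4. The two ends of this row, N1 and C4, are the atoms that become bonded, and the bond that breaks, N7-C6, lies in the middle of the row. C6-C3 rises to a double bond, and C3-C4 drops to a single bond.

In the product, C4 bears the azide group through N1, beside its hydrogen and the trimethylsilylmethyl group, and it is a stereocentre, drawn with one configuration. C3 and C6 now make up a terminal vinyl group. N7 is the terminal nitrogen and carries the formal negative charge.

Gas phase, electronic energies, barriers from the reactant at its lowest located minimum; the geometries come from B3LYP-D3(BJ)/def2-SVP. At B3LYP-D3(BJ)/def2-SVP this step's barrier is 24.5 kcal/mol, at ωB97M-V/def2-TZVP 26.3 kcal/mol: a move by +1.8 kcal/mol. For that change the class's median is +2.6 kcal/mol over 46 steps computed alike; eight of ten lie between +2.3 kcal/mol and +3.3 kcal/mol; this step lies under the lower end of that span. The barrier at B3LYP-D3(BJ)/def2-SVP with the class's median added came within 0.7 kcal/mol of the barrier at ωB97M-V/def2-TZVP in eight of ten or more of these steps: allow for as much on a next step of the class. This step's own sum, 27.1 kcal/mol, misses its barrier at ωB97M-V/def2-TZVP by 0.8 kcal/mol: more than the allowance; taken as it is, the barrier at B3LYP-D3(BJ)/def2-SVP misses that at ωB97M-V/def2-TZVP by 1.8 kcal/mol; this step is itself among the 46 steps counted.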